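Student: Which bonds change when this molecule with the trifluoromethyl group reacts, and how does the path run from one end to the other?

Tutor: Let us start with the drawing: `N#CC/[CH:7]=[CH:3]/[CH2:4][O:6][C:1](C(F)(F)F)=[NH:9]>>N#CC[C@H:7]([CH:3]=[CH2:4])[NH:9][C:1](C(F)(F)F)=[O:6]`. Read the left side atom by atom. C1 carries the trifluoromethyl group, is double-bonded to N9 and is singly bonded to O6. O6 sits on the methylene carbon C4. C4 is joined to C3, and C3 is double-bonded to C7. C7 carries the cyanomethyl group. On the right side, N9 is joined to C7 and O6 is no longer joined to C4. So N9-C7 forms and O6-C4 breaks. Among the drawn bonds, C1-O6 rises to a double bond and N9-C1 drops to a single bond. Likewise C4-C3 rises to a double bond and C3-C7 drops to a single bond. The step drawn here, read from left to right, is a [3,3]-sigmatropic rearrangement of an allylic imidate to an amide (the Overman type). The reacting atoms form a ring of six atoms at the transition state, in a chair.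

What would someone expect from these structures alone? The forecaster reasoned that both bond changes belong to a single pericyclic event, with one transition state and no intermediate. It reasoned that the weak allylic carbon-oxygen bond and the carbonyl group forming at C1 should put the change in O6-C4 ahead of the change in N9-C7. The forecaster judged that the transition state should be central, since the bond reorganisation would be balanced even with the energy released by amide formation. The forecaster reasoned that the trifluoromethyl group would make N9 a weaker nucleophile, and that the cyanomethyl group on C7 would raise the barrier slightly.

Now let us walk along the path. The level is B3LYP-D3(BJ)/def2-SVP in the gas phase, the energies are given in electronic energy and a barrier is counted from the minimum at the reactant end of the path, unless something else is named. Charges are IAO charges and bond orders are Wiberg bond orders in the IAO basis. The two bonds to watch are N9-C7 and O6-C4. 5% into the stretch of the path in which the bonds change, the electronic energy at B3LYP-D3(BJ)/def2-SVP in the gas phase stands at 19.7 kcal/mol above the minimum at the reactant end of the path; N9-C7 is 2.48 Å long (bond order 0.05), O6-C4 is 1.53 Å long (0.81).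

Where does the transition state lie? 43% of the stretch of the path in which the bonds change lies before the transition state. The blind forecast that the transition state would be central holds: judged by how far the bond changes have come at the transition state, 45% on average (under 40% early, over 60% late), the transition state is central; the per cent of the stretch says where it lies on the way, which is another measure.

How high is the climb? The calculation gives a barrier of 37.1 kcal/mol at ωB97M-V/def2-TZVP//B3LYP-D3(BJ)/def2-SVP in the gas phase, in electronic energy, above the minimum at the reactant end of the path. Beside it stands a barrier of 31.9 kcal/mol at B3LYP-D3(BJ)/def2-SVP in the gas phase, in electronic energy, above the minimum at the reactant end of the path. The blind forecast of 30.0 kcal/mol for the barrier in electronic energy above the minimum at the reactant end of the path at B3LYP-D3(BJ)/def2-SVP in the gas phase came out 1.9 kcal/mol too low, which counts as a hit.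

Do N9-C7 and O6-C4 change together or one after the other? O6-C4 is half changed at 37% of the stretch of the path in which the bonds change; N9-C7 is half changed at 57% of that stretch. At the transition state, N9-C7 is less advanced than O6-C4. The blind forecast that O6-C4 would change before N9-C7 along the path has the numbers leaning in its favour: they put O6-C4 ahead, though not by enough on every measure for a firm call. The forecast that the path would run in one stage holds: the path runs in one stage.

Now look at N9-C7 and O6-C4 again, toward the close of the stretch. 96% into the stretch of the path in which the bonds change, the electronic energy at B3LYP-D3(BJ)/def2-SVP in the gas phase stands at 8.9 kcal/mol above the minimum at the reactant end of the path; N9-C7 is 1.59 Å long (bond order 0.88), O6-C4 is 2.43 Å long (0.04). From the point at 96% of that stretch the energy has 26.5 kcal/mol yet to fall to the minimum at the product end of the path. The step carries a -17.6 kcal/mol reaction energy at B3LYP-D3(BJ)/def2-SVP in the gas phase, in electronic energy, between the minima at the two ends of the path.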